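Student: When acetaldehyde and this enamine close up to the four-membered ring, what happens along the way, and how high is the hill?

Let us begin with what the drawings show. One partner is `C[CH:7]=[O:6]`. Its carbon C7 carries a methyl group and a hydrogen and is doubly bonded to the oxygen O6. The other partner is `C/[CH:3]=[CH:5]\N`. Here C3 bears a methyl group, C5 bears the amino group, and a double bond joins the two carbons. The product is `C[C@@H:7]1[O:6][C@@H:5](N)[C@H:3]1C`, a ring of four atoms made of C7, O6, C5 and C3. In that ring the two methyl groups sit on the neighbouring carbons C7 and C3, and C5 holds both the ring oxygen and the amino group.

Read the bookkeeping off these drawings. C7-C3 forms. O6-C5 forms. C5-C3 drops to a single bond. C7-O6 drops to a single bond. The four reacting atoms are the four ring atoms, so the transition state is itself a ring of four.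

That leaves several things open. Where do the atoms stand near the reactant end of the path? Which of the two new bonds has come further near the top? Do the two new bonds change together or one after the other? How high is the barrier?

Two conventions are needed for what comes next. On the bonds, bond orders are Wiberg bond orders in the IAO basis. On the energies, unless something else is named, an energy here is an electronic energy at B3LYP-D3(BJ)/def2-SVP in the gas phase, and a barrier is counted from the complex of the two partners.

Now walk along the path from the reactant end. The things to watch are the two gaps that must close, the one between the two carbons and the one between the oxygen and the carbon with the amino group. The calculation gives that at 4% of the stretch of the path in which the bonds change the electronic energy at B3LYP-D3(BJ)/def2-SVP in the gas phase is 13.4 kcal/mol above the complex of the two partners, with C7-C3 at 2.38 Å (bond order 0.10), O6-C5 at 2.67 Å (0.02).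

Next look for the top of the hill. According to the calculation, the transition state lies at 46% of the stretch of the path in which the bonds change. Where does that place it between the two ends? The calculation finds that judged by how far the bond changes have come, the transition state is central.

Move on to a point just past the top and look at the same two gaps again, each with its bond order. There the calculation gives that at 51% of the stretch of the path in which the bonds change the electronic energy at B3LYP-D3(BJ)/def2-SVP in the gas phase is 37.7 kcal/mol above the complex of the two partners, with C7-C3 at 1.65 Å (bond order 0.81), O6-C5 at 2.30 Å (0.30). Set these values beside those of the point near the reactant end and read for yourself what each contact has done.

Now the question of sequence. Is there an intermediate, or a pause between the two closures? The calculation finds that along the path the bonds change in one stage. Within that, along the path O6-C5 lags behind C7-C3.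

What remains is the height of the hill you asked about. For the path we have just walked, the calculation gives a barrier of 39.1 kcal/mol in electronic energy above the complex of the two partners at B3LYP-D3(BJ)/def2-SVP in the gas phase. A second treatment of the energy on the same geometries gives a barrier of 37.4 kcal/mol in electronic energy above the complex of the two partners at ωB97M-V/def2-TZVP//B3LYP-D3(BJ)/def2-SVP in the gas phase.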